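What sits on the reacting atoms, before anything is assumed? The azomethine ylide `C/[N+:9]([CH2-:4])=[CH:7]\C` has a bare methylene end at C4 and an end at C7 that carries a methyl group and a hydrogen; N9 between them carries a methyl group of its own. The alkyne `c1cncc(C[C:1]#[CH:8])c1` has a hydrogen on its terminal carbon C8, and on C1 a methylene link to the pyridine ring.

Which bonds have to form? Each end of the ylide must find one end of the triple bond, and there are two ways to pair them. The substituted carbon at unsubstituted carbon path, `C/[N+:9]([CH2-:4])=[CH:7]\C.c1cncc(C[C:1]#[CH:8])c1>>C[N:9]1[CH2:4][C:1](Cc2cccnc2)=[CH:8][C@@H:7]1C`, forms C7-C8 and C4-C1 and ends in `C[C@H]1C=C(Cc2cccnc2)CN1C`. The substituted carbon at substituted carbon path, `C/[N+:9]([CH2-:4])=[CH:7]\C.c1cncc(C[C:1]#[CH:8])c1>>C[N:9]1[CH2:4][CH:8]=[C:1](Cc2cccnc2)[C@@H:7]1C`, forms C7-C1 and C4-C8 and ends in `C[C@H:7]1[C:1](Cc2cccnc2)=[CH:8][CH2:4][N:9]1C`. Each path forms two bonds, and in each the reacting atoms make a ring of five atoms at the transition state. On both paths C7-N9 drops to a single bond and C1-C8 drops from a triple to a double bond.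

What could be said from these drawings alone? The forecaster reasoned that alkyl groups on both partners would give only a weak electronic bias. It thought that this bias would lean slightly toward joining C4 to C8. The forecaster expected that C7 with its methyl group would come up against the arm on C1 along the substituted carbon at substituted carbon path. The other pairing would leave the two groups diagonally across the forming ring, where they should not touch. The forecaster judged that this relief would decide the matter. The forecaster expected that the substituted carbon at unsubstituted carbon path would have the lower barrier.

What follows is electronic energy at ωB97M-V/def2-TZVP on geometries from B3LYP-D3(BJ)/def2-SVP in the gas phase, with each barrier counted from the separated molecules, wherever nothing else is named. The blind forecast that the substituted carbon at unsubstituted carbon path would have the lower barrier does not hold: the barrier in electronic energy above the separated molecules at ωB97M-V/def2-TZVP//B3LYP-D3(BJ)/def2-SVP in the gas phase on the substituted carbon at substituted carbon path, -3.4 kcal/mol, and that on the substituted carbon at unsubstituted carbon path, -3.3 kcal/mol, are about the same.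

How wide is the gap, exactly? The barrier in electronic energy above the separated molecules at ωB97M-V/def2-TZVP//B3LYP-D3(BJ)/def2-SVP in the gas phase of the substituted carbon at unsubstituted carbon path and that of the substituted carbon at substituted carbon path lie 0.1 kcal/mol apart, which counts as about the same. Does that leave room to name one path? The substituted carbon at substituted carbon path and the substituted carbon at unsubstituted carbon path lie too close to name a winner. And what of the two products? The reaction energy in electronic energy between the separate, relaxed molecules of the two sides at ωB97M-V/def2-TZVP//B3LYP-D3(BJ)/def2-SVP in the gas phase on the substituted carbon at substituted carbon path, -93.3 kcal/mol, and that on the substituted carbon at unsubstituted carbon path, -92.9 kcal/mol, are about the same.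

Next come the transition states, and before any bond is judged the yardstick has to be named: the bond orders are of Wiberg's kind, in the IAO basis and the charges are IAO charges, at B3LYP-D3(BJ)/def2-SVP. Where on each path does the saddle point lie? The transition state is early in both paths. How do the two compare in overall progress? The two paths are about the same in the mean share of their change in bond order that the two forming bonds have made and the charge on C4, all at the transition state.

Does one new bond run ahead of its partner on either path? C4-C1 and C7-C8 are about equally far along at the transition state of the substituted carbon at unsubstituted carbon path, and C4-C8 and C7-C1 are about equally far along at the transition state of the substituted carbon at substituted carbon path. The synchronicity puts a number on this balance: the synchronicity at the transition state of the substituted carbon at substituted carbon path, 0.93, is smaller than that at the transition state of the substituted carbon at unsubstituted carbon path, 0.99.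

Where does the charge sit on the three carbons C7, C8 and C1? The calculation assigns a charge of -0.14 e on C7 at the transition state of the substituted carbon at unsubstituted carbon path, a charge of -0.27 e on C8 and a charge of -0.06 e on C1. The rival structure has a charge of -0.16 e on C7 at the transition state of the substituted carbon at substituted carbon path, a charge of -0.25 e on C8 and a charge of -0.08 e on C1.

Does a second method pull the two barriers apart? The barrier in electronic energy above the separated molecules at B3LYP-D3(BJ)/def2-SVP in the gas phase on the substituted carbon at substituted carbon path, -5.9 kcal/mol, and that on the substituted carbon at unsubstituted carbon path, -5.7 kcal/mol, are about the same.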